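`O=c1o[c:6](C(F)(F)F)[cH:1][cH:3][cH:7]1.OC[C:8]#[CH:9]>>O=C1O[C@:6]2(C(F)(F)F)[CH:1]=[CH:3][C@H:7]1[C:8](CO)=[CH:9]2`

`O=c1o[c:6](-c2ccccc2)[cH:1][cH:3][cH:7]1.OC[C:8]#[CH:9]>>O=C1O[C@@:6]2(c3ccccc3)[CH:1]=[CH:3][C@@H:7]1[C:8](CO)=[CH:9]2`

Read from left to right, both reactions drawn here are of one class: each is a Diels-Alder reaction of a 2-pyrone with an alkyne.

Same in the trifluoromethyl member and the phenyl member: the alkyne, the pyrone ring, and the way the two join. The alkyne is a three-carbon chain: C9 is the terminal carbon and carries a hydrogen, and C8 carries the hydroxymethyl group. The pyrone is a six-membered ring of five carbons and one oxygen, with the carbonyl carbon bonded to the ring oxygen. Walking round from that oxygen gives C6, C1, C3, C7 and then the carbonyl carbon again, with hydrogens on C1, C3 and C7.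

Two bonds form: C7-C8 and C6-C9. No bond breaks in the drawing. C3-C1 rises to a double bond. C7-C3 drops to a single bond, and C1-C6 drops to a single bond as well. C8-C9 goes from triple to double.

The one thing that changes is the group on C6: a trifluoromethyl group in the trifluoromethyl member, a phenyl group in the phenyl member. C6 gains the new bond to C9, so this group stands directly on a reacting atom.

Each product is a bicyclic lactone with C6 and C7 as bridgeheads. Three two-atom bridges link them: C1 and C3; C9 and C8, with the hydroxymethyl group on C8; and the ring oxygen with the carbonyl carbon.

Two barriers that lie 1.0 kcal/mol or less apart count as too close to call; the numbers compared are electronic energies at B3LYP-D3(BJ)/def2-SVP; the geometries come from the gas phase for both media; the two barriers have one kind of zero: the separated molecules.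

The trifluoromethyl member comes to a barrier of 15.8 kcal/mol in the gas phase, the phenyl member to one of 18.0 kcal/mol; between the two lies a gap of 2.2 kcal/mol, the trifluoromethyl member being the lower.

In a conductor-like polarizable continuum model of acetonitrile the barrier is 17.1 kcal/mol for the trifluoromethyl member and 19.7 kcal/mol for the phenyl member: the trifluoromethyl member has the lower one, by 2.6 kcal/mol.

Going from the gas phase to the conductor-like model of acetonitrile, the barrier of the trifluoromethyl member moves by +1.3 kcal/mol, that of the phenyl member by +1.7 kcal/mol; the gap, the phenyl member's barrier less the trifluoromethyl member's, goes from +2.2 kcal/mol to +2.6 kcal/mol: a move of 0.4 kcal/mol.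

Across 533 counted pairs of 315 reactions in this class, the median size of a barrier's move is 1.2 kcal/mol, that of a gap's move 0.5 kcal/mol; 0.9 kcal/mol or less holds for eight of ten gaps; among the 344 pairs with a called gap in the gas phase the order is the same in the conductor-like model of acetonitrile for 308, the other way round for none and too close to call for 36; this pair is among those counted.

When a further pair of the class is taken up, the gap in the gas phase stands for the gap in the conductor-like model of acetonitrile, give or take 0.9 kcal/mol in eight cases of ten; against a gap's 0.5 kcal/mol, a barrier's own median move is 1.2 kcal/mol: twice as much or more; these numbers leave aside how near the continuum model comes to the truth.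

With 0.4 kcal/mol, the move of this pair's gap lies within the 0.9 kcal/mol that eight of ten keep; the order of the two holds, with the trifluoromethyl member the lower in the gas phase as in the conductor-like model of acetonitrile.

How often such an estimate holds was counted on some computed cases of the class; for further cases it may hold less often.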